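`c1cc([N+:2](=[CH2:9])[CH-:6]/[CH:8]=[CH:10]\[CH3:5])ccn1`

We have one bond to break and one to make: H5-C5 breaks and H5-C9 forms, in `c1cc([N+:2](=[CH2:9])[CH-:6]/[CH:8]=[CH:10]\[CH3:5])ccn1>>c1cc([N:2]([CH3:9])/[CH:6]=[CH:8]\[CH:10]=[CH2:5])ccn1`. Let us read the left side slowly. N2 bears the formal positive charge and is double-bonded to C9, and it also carries the pyridine ring. C6 bears the formal negative charge. C6 is joined to C8, C8 is joined to C10 by a double bond, and C10 is joined to the methyl carbon C5. Now we read across to the right side. C5-C10 rises to a double bond, C8-C6 rises to a double bond, C10-C8 drops to a single bond, and N2-C9 drops to a single bond. On that side, C9 is a methyl carbon on N2.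

The step drawn here, read from left to right, is a [1,6] shift of hydrogen from a methyl group, cis to the dipole on the far carbon of the vinyl group, to the methylene end of a vinyl azomethine ylide, giving an N-methyl-1-aminodiene.

So what do we want to ask of this saddle point? How high is it? How far does that number move when we keep the structures and change the method? And where does the step end up in energy?

We need a convention on the board before any energy: the setting, unless another is named: electronic energy, ωB97M-V/def2-TZVP//B3LYP-D3(BJ)/def2-SVP, the gas phase, with a barrier measured from the reactant at its lowest located minimum. In the calculation, the passage of H5 between C5 and C9 meets an 8.6 kcal/mol barrier in electronic energy above the reactant at its lowest located minimum at ωB97M-V/def2-TZVP//B3LYP-D3(BJ)/def2-SVP in the gas phase.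

Now let us line up the methods: on the geometries optimised at B3LYP-D3(BJ)/def2-SVP, the saddle point's and those of the minima on both sides, the barrier in electronic energy above the reactant at its lowest located minimum in the gas phase comes to 7.2 kcal/mol at B3LYP-D3(BJ)/def2-SVP, 7.6 kcal/mol at B3LYP-D3(BJ)/6-31G(d), 7.8 kcal/mol at ωB97X-D/6-311+G(d,p) and 8.6 kcal/mol at ωB97M-V/def2-TZVP. We can take each of the others in turn against the method that produced the geometries. For the basis set change within one functional, in electronic energy in the gas phase, the change from B3LYP-D3(BJ)/def2-SVP to B3LYP-D3(BJ)/6-31G(d)//B3LYP-D3(BJ)/def2-SVP moves the barrier, counted from the reactant at its lowest located minimum, by 0.4 kcal/mol: the two values count as about the same. The next comparison brings in a different functional, and in electronic energy in the gas phase, the change from B3LYP-D3(BJ)/def2-SVP to ωB97X-D/6-311+G(d,p)//B3LYP-D3(BJ)/def2-SVP moves the barrier, counted from the reactant at its lowest located minimum, by 0.6 kcal/mol: the two values count as about the same.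

Where does the step lead? We find a reaction energy that comes to -28.8 kcal/mol in electronic energy between the minima at the two ends of the path at B3LYP-D3(BJ)/def2-SVP in the gas phase. We also find a reaction energy that comes to -33.2 kcal/mol in electronic energy between the minima at the two ends of the path at ωB97M-V/def2-TZVP//B3LYP-D3(BJ)/def2-SVP in the gas phase.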